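I start with the structures: `c1cc([C:3]#[CH:2])ccn1.C[S:7][OH:4]>>C[S@:7](/[CH:2]=[CH:3]/c1ccncc1)=[O:4]`. C3 carries the pyridine ring and C2 is the terminal alkyne carbon, with its own hydrogen. S7 carries a methyl group and O4, and O4 carries H4. The methyl group and the ring are neighbours of the reacting atoms, and I see no bond change in either.

Now the bonds. C3-H4 forms. C2-S7 forms. O4-H4 breaks. That makes two bonds that form and one that breaks. C3-C2 is drawn triple on the left and double on the right, and S7-O4 goes from single to double. I check the neighbours on the product side. C3 now has the ring, C2 and the former H4. C2 has its hydrogen, C3 and S7. S7 has its methyl group, C2 and O4. I count the atoms in those changes: C2, C3, H4, O4, S7. That makes five.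

As drawn, from left to right, this step is a syn addition of a sulfenic acid to an alkyne over five centres, giving the vinyl sulfoxide.

Next, the energies. I take the saddle point and the minima on both sides as optimised at B3LYP-D3(BJ)/def2-SVP in gas phase. Every other level here is a single point on those structures. Two things are open. How high is the barrier at the geometry's own level? How far from that value does each other level put it?

Unless something else is named, an energy here is an electronic energy at B3LYP-D3(BJ)/def2-SVP in the gas phase and a barrier is counted from the separated molecules.

The calculation gives an 8.9 kcal/mol barrier in electronic energy above the separated molecules at B3LYP-D3(BJ)/def2-SVP in the gas phase. For the whole step it has a reaction energy that comes to -26.6 kcal/mol in electronic energy between the separate, relaxed molecules of the two sides at B3LYP-D3(BJ)/def2-SVP in the gas phase. That pair is my reference, and I go through the other levels one at a time.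

I begin with a change of basis set alone. This single point yields a 9.7 kcal/mol barrier in electronic energy above the separated molecules at B3LYP-D3(BJ)/6-31G(d)//B3LYP-D3(BJ)/def2-SVP in the gas phase. The step as a whole comes out with a reaction energy that comes to -31.5 kcal/mol in electronic energy between the separate, relaxed molecules of the two sides at B3LYP-D3(BJ)/6-31G(d)//B3LYP-D3(BJ)/def2-SVP in the gas phase. What is the shift? With B3LYP-D3(BJ)/def2-SVP as the reference, B3LYP-D3(BJ)/6-31G(d)//B3LYP-D3(BJ)/def2-SVP moves the barrier, counted from the separated molecules, by no more than 0.8 kcal/mol, in electronic energy in the gas phase: the two values count as about the same.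

I change functional and basis set now. Here the saddle point stands at a 16.1 kcal/mol barrier in electronic energy above the separated molecules at M06-2X/6-311+G(d,p)//B3LYP-D3(BJ)/def2-SVP in the gas phase. Across the step there is a reaction energy that comes to -20.5 kcal/mol in electronic energy between the separate, relaxed molecules of the two sides at M06-2X/6-311+G(d,p)//B3LYP-D3(BJ)/def2-SVP in the gas phase. I ask for the shift again. With B3LYP-D3(BJ)/def2-SVP as the reference, M06-2X/6-311+G(d,p)//B3LYP-D3(BJ)/def2-SVP gives a barrier, counted from the separated molecules, that is 7.2 kcal/mol higher, in electronic energy in the gas phase.

One level remains. Its single point on the saddle point yields a 13.1 kcal/mol barrier in electronic energy above the separated molecules at ωB97M-V/def2-TZVP//B3LYP-D3(BJ)/def2-SVP in the gas phase. For the two ends of the step I read a reaction energy that comes to -31.5 kcal/mol in electronic energy between the separate, relaxed molecules of the two sides at ωB97M-V/def2-TZVP//B3LYP-D3(BJ)/def2-SVP in the gas phase. The last shift closes my list. With B3LYP-D3(BJ)/def2-SVP as the reference, ωB97M-V/def2-TZVP//B3LYP-D3(BJ)/def2-SVP gives a barrier, counted from the separated molecules, that is 4.2 kcal/mol higher, in electronic energy in the gas phase.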